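`COc1ccc([C:7](=[O:2])/[CH:3]=[CH:5]\[O:4][C:8](C)=O)cc1`

Bonds O2-C8 and O4-C8 are the pair to be made and broken in `COc1ccc([C:7](=[O:2])/[CH:3]=[CH:5]\[O:4][C:8](C)=O)cc1>>COc1ccc(/[C:7]([O:2][C:8](C)=O)=[CH:3]/[CH:5]=[O:4])cc1`: C8, the carbonyl carbon of an acetyl group, sits on O4 in the reactant; O4-C8 breaks and O2-C8 forms, carrying the acetyl group over to the other oxygen. The reactant is an enol ester and an aryl ketone in one molecule. O2 is the carbonyl oxygen of the ketone carbon C7, which bears a benzene ring with a methoxy group para to the point of attachment. On its other side C7 is joined to C3, and C3 is double-bonded to C5; each of these two alkene carbons carries one hydrogen. C5 also bears O4, the ester oxygen, and C8 carries a methyl group besides its carbonyl oxygen. Three carbons lie between O2 and O4: C7, C3 and C5. Along this chain C7-C3 rises to a double bond, C5-O4 rises to a double bond, O2-C7 drops to a single bond and C3-C5 drops to a single bond. The product is an enol ester again, now at O2 on C7, and C5 bears O4 as the carbonyl oxygen of a formyl group. Of this reaction's class 31 reactions are computed by us and summarised on a card (the numbers of one class's reactions, counted together); each is, as drawn, a 1,5-shift of an acyl group between the two oxygens of an enol ester of a 1,3-dicarbonyl compound; all of them start from an enol ester formed at the acetyl group of a 1,3-diketone or the formyl group of a 3-oxoaldehyde with an aryl or hetaryl group on the ketone carbon or on the shifting acyl carbon; they have 13 to 16 non-hydrogen atoms in all. Measured from the minimum at the reactant end of the path, every barrier here is an electronic energy at ωB97M-V/def2-TZVP//B3LYP-D3(BJ)/def2-SVP in the gas phase. With 14.0 kcal/mol as their median, eight of ten of the card's barriers fall between 11.5 kcal/mol and 16.0 kcal/mol. Tried on its own members, each left out in turn, the median of the others misses the calculated barrier by 1.4 kcal/mol on the mean; 55% of these estimates lie within two kcal/mol. For this reaction the estimate, the median of the other members, is 13.9 kcal/mol. For this reaction the calculation gives a barrier of 14.2 kcal/mol. Of the card's barriers eight in ten fill a range, and this one lies inside it. Estimate and calculation lie 0.3 kcal/mol apart, the estimate too low; on the mean the card errs by 1.4 kcal/mol, so this miss is the smaller. At the saddle point, for O2-C8 eight of ten of the card's reactions have 1.67 Å to 1.75 Å, the card estimates 1.73 Å, and the calculation gives 1.75 Å; for O4-C8 eight of ten of the card's reactions have 1.68 Å to 1.76 Å, the card estimates 1.73 Å, and the calculation gives 1.75 Å.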